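Which bonds change in the step `CC(=O)[N-:2][N+:9](C)=[CH2:3].C[C:7]#[CH:5]>>CC(=O)[N:2]1[N:9](C)[CH2:3][C:7](C)=[CH:5]1`, and how does this step stand in its class? As drawn, from left to right, this step is a 1,3-dipolar cycloaddition of an azomethine imine to an alkyne. Two bonds have to be made, C3-C7 and N2-C5, and none of the drawn bonds breaks. C3-N9 drops to a single bond, and C7-C5 drops from a triple to a double bond. In the azomethine imine, N2 carries the negative formal charge and an acetyl group, N9 carries the positive formal charge and a methyl group, and C3 is a methylene end double-bonded to N9. The alkyne is propyne: C5 is its terminal carbon, with one hydrogen, and C7 carries the methyl group. The product is a neutral five-membered ring whose atoms run N2, N9, C3, C7, C5, with neither nitrogen charged. N2 and N9 are bonded to each other, and each of them has three single bonds in the ring compound. The methyl-bearing alkyne carbon C7 is the one bonded to the methylene end, and the hydrogen-bearing C5 is the one bonded to the acetyl-bearing nitrogen. One set of geometries, optimised at B3LYP-D3(BJ)/def2-SVP, serves both levels; electronic energies in the gas phase are used throughout; a reaction energy is the difference between the separate, relaxed molecules of the two sides. For this step the calculation gives a reaction energy of -56.6 kcal/mol at B3LYP/def2-SVP and of -63.5 kcal/mol at B3LYP-D3(BJ)/def2-SVP: a shift of -6.9 kcal/mol. For this class (137 counted steps), the shift has its median at -7.9 kcal/mol; -9.4 kcal/mol to -6.8 kcal/mol holds eight of ten; among those counted, this step lies inside that span. For a further step of this class, the class's rule gives that step's reaction energy at B3LYP-D3(BJ)/def2-SVP as the one at B3LYP/def2-SVP less 7.9 kcal/mol; 1.5 kcal/mol is the margin, that span's farthest reach from its median; such a margin covers the move from one level to the other and says nothing of the error left at the second. Applied to this step, the rule turns -56.6 kcal/mol into -64.5 kcal/mol (less 7.9 kcal/mol), where B3LYP-D3(BJ)/def2-SVP gives -63.5 kcal/mol, 1.0 kcal/mol away, inside the margin.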